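On seeing the structures, the forecaster thought the ring bearing chlorine a poor electrophile. The reaction as drawn is `c1(ccc(-n2c([c:5]([Cl:2])nc2CC)-c2c(F)cccc2F)cc1)Cl.C1CC[NH:4]C1>>C1[NH+:4](CCC1)[c:5]1c(-c2c(F)cccc2F)n(-c2ccc(cc2)Cl)c(CC)n1.[Cl-:2]`. The step is an attack of a neutral amine at a heteroaryl carbon that bears chlorine. The drawn step forms C5-N4 and breaks C5-Cl2. In the product N4 carries a hydrogen and a positive charge, and chloride stands apart as an anion. The forecaster reasoned that the ring nitrogen bearing the aryl group would donate its lone pair into the pi system. Only the adjacent pyridine-like nitrogen should help, by accepting some negative charge. The chlorophenyl and difluorophenyl groups were thought to add only modest inductive withdrawal. With so little capacity to hold negative charge in the ring, the forecaster expected a single transition state, late and strongly polar. The forecaster assumed that only the attraction between the two ions would stabilise this charge separation. Chloride should be substantially detached there and should lean toward the hydrogen on N4 in a stabilising contact. The C5-Cl2 bond should therefore be stretched well beyond its normal length. The C5-N4 bond should be fairly well formed as C5 pyramidalises. The forecaster argued that lost aromatic stabilisation and unsupported charge separation would both raise the barrier, and that the contact between chloride and the amine hydrogen would moderate it only slightly.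

Energies are gas-phase electronic energy, measured from the complex of both partners. The origin of both energies and geometries is OrbMol v2, a neural network potential. For the whole step the computation yields a reaction energy of -19.9 kcal/mol from start to end of the path, with the products together as an ion pair. Its saddle point brings a barrier that comes to 32.8 kcal/mol. The blind guess of 47.0 kcal/mol for the barrier proved 14.2 kcal/mol too high. The charges and the Wiberg bond orders are from GFN2-xTB. The two changing bonds appear with a bond order of 0.55 for C5-N4 in the transition structure and a bond order of 0.78 for C5-Cl2. For the bond to nitrogen the optimised structures have C5-N4 measuring 1.43 Å at the path's product end and C5-N4 measuring 1.76 Å in the transition structure. The guess of 1.70 Å for C5-N4 was 0.06 Å too short. Turning to chlorine, the computed geometries show C5-Cl2 of length 1.71 Å at the start of the path and C5-Cl2 measuring 1.89 Å in the transition structure. The forecast of 2.40 Å for C5-Cl2 lay 0.51 Å too long. One conformer and arrangement of the partners was followed, and a lower one may exist. The potential mimics ωB97M-V in def2-TZVPD. To agree with DFT on steps of this kind, the energy of the saddle point was lowered by three tenths of a kcal/mol.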